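`[Au+:5]<-1(<-[P:2](c2ccccc2)(c2ccccc2)c2ccccc2)<-[C:1](C)#[C:4]1c1c(ccc(-c2nc(on2)[C@H]2[C@@H]([C@H]([C@@H]([C@@H](CO)O2)O)O)O)c1)[NH2:3]`

Next to the gold sit a phosphorus ligand and the alkyne C1-C4, held side-on; C1 bears a methyl group and C4 an aryl ring: `[Au+:5]<-1(<-[P:2](c2ccccc2)(c2ccccc2)c2ccccc2)<-[C:1](C)#[C:4]1c1c(ccc(-c2nc(on2)[C@H]2[C@@H]([C@H]([C@@H]([C@@H](CO)O2)O)O)O)c1)[NH2:3]>>[Au:5]([C:4]1c2c([NH2+:3][C:1]=1C)ccc(c2)-c1noc(n1)[C@H]1[C@@H]([C@H]([C@@H]([C@H](O1)CO)O)O)O)<-[P:2](c1ccccc1)(c1ccccc1)c1ccccc1`. In the starting complex Au5 carries triphenylphosphine. That aryl ring also holds the amine N3 on the carbon beside the alkyne, and an oxadiazole on the ring carbon para to N3, which in turn links to a pyranose sugar with a hydroxymethyl group. The step is the attack of an ortho heteroatom on an aryl alkyne bound to gold. The new ring in the end structure has five members and contains N3, C1 and C4, with gold on C4 and the phosphorus ligand on gold. Both geometries and energies were computed with OrbMol v2, which is a neural network potential. As drawn, C1-N3 forms while Au5-C1 breaks.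

The forecaster had the drawing, the kind of step, the method and a note on the starting form, but no number. The forecaster took triphenylphosphine as a strong donor that left the gold fragment a good but not extreme electrophile, with its bulk lying away from the ring being formed. It judged that the methyl group stabilised positive charge on C1, that C4 kept the metal, and that the metal would slip from side-on to a single bond on C4 as N3 approached. The endo closure of a five-membered ring demanded that the aryl alkyne bend, and it thought this eased by the distortion the metal had already imposed. It rated the amine a modest nucleophile, its electrons partly delocalised into the ring and drawn further away by the electron-poor oxadiazole, and it gave the remote sugar only a slight role through its hydroxyl groups, which left it with a moderate barrier. With no base to take a proton, it saw the charge resting on a nonaromatic ammonium nitrogen and no pyrrole-type aromaticity gained, yet it counted the new carbon-nitrogen sigma bond and a strong vinyl-metal bond as enough to make the step modestly exothermic. It placed the saddle point fairly early along the approach of N3 to C1, with the metal already well slipped.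

Now the calculation. C1-N3 is 2.33 Å at the top and 1.53 Å at the finish. At the outset Au5-C1 is 2.31 Å, at the top 2.85 Å, at the finish 3.13 Å. Au5-C4 goes from 2.28 Å at the outset to 2.11 Å at the top and to 2.07 Å at the finish, and C4-C1 goes from 1.23 Å at the outset to 1.26 Å at the top and to 1.33 Å at the finish. The angle Au5-C4-C1 reads 113° at the top, against 76° at the outset and 133° at the finish, while the angle P2-Au5-C4 is 169° both at the top and at the finish. On C1-N3 at the transition state the forecaster said 2.02 Å, which is 0.31 Å too short. On Au5-C1 in the transition structure the forecaster said 2.60 Å, which is 0.25 Å too short.

OrbMol v2 aims to copy ωB97M-V/def2-TZVPD; a small network taught at this level on like steps corrected the electronic energies. The complex is a singly charged cation, treated without a counterion. The zero is the starting minimum, with gas-phase electronic energy. The step has a 17.3 kcal/mol barrier. The barrier comes from a single initial conformer. The same saddle point also gives a return barrier of 19.6 kcal/mol. The end lies 2.3 kcal/mol below the start, and the electronic energies hold no zero-point energy. The remaining steps of the cycle were not computed. For the barrier the forecast was 14.0 kcal/mol, 3.3 kcal/mol too low. On end minus start the forecaster named -9.0 kcal/mol, which is 6.7 kcal/mol too low.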